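`COC(=O)O[C:6]1=[CH:5][C@@H:1](C)[N:4]=[N:8][CH2:3]1>>COC(=O)O[C:6](/[CH:5]=[CH:1]\C)=[CH2:3].[N:4]#[N:8]`

`C[C@@H:1]1[CH:5]=[C:6](C(=O)C(F)(F)F)[CH2:3][N:8]=[N:4]1>>C/[CH:1]=[CH:5]\[C:6](C(=O)C(F)(F)F)=[CH2:3].[N:8]#[N:4]`

The two reactions shown share their class: either one, taken from left to right as drawn, is a retro-Diels-Alder loss of dinitrogen from a 3,6-dihydropyridazine to a diene.

The two reactions differ in a single group, the one on C6: the methoxycarbonyloxy member bears a methoxycarbonyloxy group there, bound through an oxygen atom, and the trifluoroacetyl member bears a trifluoroacetyl group, bound through its carbonyl carbon. On the left-hand side of each reaction stands one molecule, a ring of six atoms in the sequence C1, C5, C6, C3, N8, N4, with double bonds at C5-C6 and N8-N4 and a methyl group on C1. On the right-hand side stand two molecules: an open chain running from the methyl-bearing C1 through C5 and C6 to the methylene end C3, and dinitrogen, made up of N4 and N8. The same bonds change in both members. C1-N4 breaks and C3-N8 breaks, and the ring is gone. C1-C5 rises to a double bond, C6-C3 rises to a double bond, N8-N4 becomes a triple bond, and C5-C6 drops to a single bond. The varied group sits directly on an atom whose bonds change: on the left-hand side on a ring carbon of the C5-C6 double bond, next to C3, which loses its bond to N8; on the right-hand side on the inner diene carbon C6, between the double bond to C3 and the single bond to C5.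

Lower means more negative or less positive, and a lower member is named only where the two differ by more than 1.0 kcal/mol; structures are not part of the comparison: reactants and products are the gas-phase ones in both media; for both members the reaction energy is taken between the separate, relaxed molecules of the two sides, right-hand side less left-hand side; what is compared throughout is the electronic reaction energy at B3LYP-D3(BJ)/def2-SVP. The methoxycarbonyloxy member has a reaction energy of -30.6 kcal/mol in the gas phase, the trifluoroacetyl member one of -26.9 kcal/mol, so that the methoxycarbonyloxy member lies 3.7 kcal/mol lower. For the reaction energy in a conductor-like polarizable continuum model of acetonitrile the calculation returns -28.4 kcal/mol for the methoxycarbonyloxy member and -23.5 kcal/mol for the trifluoroacetyl member: the methoxycarbonyloxy member is lower in reaction energy by 4.9 kcal/mol. On paper, the trifluoroacetyl member's reaction forwards and the methoxycarbonyloxy member's backwards add up to an exchange, whose energy is the trifluoroacetyl member's reaction energy less the methoxycarbonyloxy member's. Between the gas phase and the conductor-like model of acetonitrile the shifts in reaction energy are +2.2 kcal/mol for the methoxycarbonyloxy member, +3.4 kcal/mol for the trifluoroacetyl member: the difference goes from +3.7 kcal/mol to +4.9 kcal/mol, a change of 1.2 kcal/mol. Within the class (315 counted pairs from 253 reactions), one reaction energy shifts by 3.2 kcal/mol and a pair's difference by 0.4 kcal/mol (median sizes); in eight pairs out of ten the difference changes by 0.8 kcal/mol at most; a lower member can be named in the gas phase in 240 pairs: in the conductor-like model of acetonitrile the same member is lower in 221, the other in 1, and the call is too close in 18; this pair was itself counted. If a further pair from the class is to be judged, no correction is applied: the difference in the gas phase is taken over in the conductor-like model of acetonitrile, and eight times out of ten that misses by 0.8 kcal/mol or less; of the 240 ranked pairs the ranking survives in 221; one reaction energy alone shifts by 3.2 kcal/mol in the median, at least double the 0.4 kcal/mol of a difference; the 0.8 kcal/mol reflects how the differences scatter, not how accurate the continuum model is. For this pair the rule is off by 1.2 kcal/mol, a miss outside the 0.8 kcal/mol that covers eight pairs in ten; the methoxycarbonyloxy member stays the lower member, in the gas phase and in the conductor-like model of acetonitrile.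

How often such an estimate holds was counted on some computed cases of the class; for further cases it may hold less often.

On the same geometries the more reliable ωB97M-V/def2-TZVP gives gas-phase reaction energies of -34.5 kcal/mol for the methoxycarbonyloxy member and -33.1 kcal/mol for the trifluoroacetyl member.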